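`C/[N+:4]([CH2-:8])=[CH:1]/[C:9](C)=[O:10].CC[C:3]#[CH:2]`

On the dipole, an acetyl group sits on C1, a methyl group sits on N4, and C8 is a bare methylene end bearing the formal negative charge; on the alkyne, an ethyl group sits on C3, while C2 carries only hydrogen: `C/[N+:4]([CH2-:8])=[CH:1]/[C:9](C)=[O:10].CC[C:3]#[CH:2]>>CC[C:3]1=[CH:2][CH2:8][N:4](C)[C@@H:1]1[C:9](C)=[O:10]`. The bonds C1-C3 and C8-C2 form in the same step. The product is a five-membered ring that holds the nitrogen and one carbon-carbon double bond.

The step drawn here, read from left to right, is a 1,3-dipolar cycloaddition of an azomethine ylide to an alkyne.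

The forecaster reasoned that the acetyl group on C1 steadies the ylide. An alkyne with only an ethyl group should be an ordinary partner. The forecaster argued that this pairing would raise the barrier. Two new single bonds in place of an alkyne pi bond should release much energy. The forecaster expected the loss of the ylide to add further driving force.

Any barrier needs a stated footing: unless something else is named, an energy here is an electronic energy at ωB97M-V/def2-TZVP on geometries from B3LYP-D3(BJ)/def2-SVP in the gas phase and a barrier is counted from the separated molecules. The calculation finds a 7.2 kcal/mol barrier above the separated molecules, in electronic energy at ωB97M-V/def2-TZVP//B3LYP-D3(BJ)/def2-SVP in the gas phase. On the height of this climb, the blind forecast of 14.0 kcal/mol for the barrier in electronic energy above the separated molecules at ωB97M-V/def2-TZVP//B3LYP-D3(BJ)/def2-SVP in the gas phase turned out 6.8 kcal/mol too high.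

A chemist planning a reaction may meet this same saddle point under other kinds of energy. Next comes an 8.2 kcal/mol barrier above the separated molecules, in electronic energy with zero-point energy at ωB97M-V/def2-TZVP//B3LYP-D3(BJ)/def2-SVP in the gas phase. Then there is a 7.8 kcal/mol barrier above the separated molecules, in enthalpy at ωB97M-V/def2-TZVP//B3LYP-D3(BJ)/def2-SVP in the gas phase. The move to free energy brings a 20.7 kcal/mol barrier above the separated molecules, in free energy (harmonic, 1 atm) at ωB97M-V/def2-TZVP//B3LYP-D3(BJ)/def2-SVP in the gas phase. Changing the treatment of the low modes leads to a 21.2 kcal/mol barrier above the separated molecules, in free energy (low modes after Grimme, 1 atm) at ωB97M-V/def2-TZVP//B3LYP-D3(BJ)/def2-SVP in the gas phase.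

For dissolved molecules, the standard state is the fixed concentration at which each species is counted when a free energy is quoted. Moved to that reference, the saddle point shows an 18.8 kcal/mol barrier above the separated molecules, in free energy (harmonic, 1 M) at ωB97M-V/def2-TZVP//B3LYP-D3(BJ)/def2-SVP in the gas phase. The low-mode version shows a 19.3 kcal/mol barrier above the separated molecules, in free energy (low modes after Grimme, 1 M) at ωB97M-V/def2-TZVP//B3LYP-D3(BJ)/def2-SVP in the gas phase.

The structures can also stay put while the method changes. Level after level on the same structures (the saddle point and the minima on both sides, from B3LYP-D3(BJ)/def2-SVP), the barrier in electronic energy above the separated molecules in the gas phase reads 3.6 kcal/mol at B3LYP-D3(BJ)/def2-SVP, 6.8 kcal/mol at B3LYP-D3(BJ)/def2-TZVP, 6.3 kcal/mol at M06-2X/6-311+G(d,p), 4.3 kcal/mol at M06-2X/6-31G(d) and 7.2 kcal/mol at ωB97M-V/def2-TZVP. Staying with the same functional, set against B3LYP-D3(BJ)/def2-SVP, B3LYP-D3(BJ)/def2-TZVP//B3LYP-D3(BJ)/def2-SVP raises the barrier, counted from the separated molecules, by 3.2 kcal/mol; both barriers are in electronic energy in the gas phase. Switching functional, set against B3LYP-D3(BJ)/def2-SVP, M06-2X/6-311+G(d,p)//B3LYP-D3(BJ)/def2-SVP raises the barrier, counted from the separated molecules, by 2.7 kcal/mol; both barriers are in electronic energy in the gas phase. For the remaining pairing, set against B3LYP-D3(BJ)/def2-SVP, M06-2X/6-31G(d)//B3LYP-D3(BJ)/def2-SVP moves the barrier, counted from the separated molecules, by 0.7 kcal/mol: the two values count as about the same; both barriers are in electronic energy in the gas phase.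

The path ends in the ring. The ring closure delivers a -60.7 kcal/mol reaction energy between the minima at the two ends of the path, in electronic energy at ωB97M-V/def2-TZVP//B3LYP-D3(BJ)/def2-SVP in the gas phase. The same path shows a -56.5 kcal/mol reaction energy between the minima at the two ends of the path, in electronic energy at B3LYP-D3(BJ)/def2-SVP in the gas phase. The step also has a -71.4 kcal/mol reaction energy between the separate, relaxed molecules of the two sides, in electronic energy at ωB97M-V/def2-TZVP//B3LYP-D3(BJ)/def2-SVP in the gas phase. The blind forecast of -68.0 kcal/mol for the reaction energy in electronic energy between the separate, relaxed molecules of the two sides at ωB97M-V/def2-TZVP//B3LYP-D3(BJ)/def2-SVP in the gas phase turned out 3.4 kcal/mol too high.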